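`CC(C)(C)/[CH:9]=[CH:1]/[CH2:8][SiH:4](C)C>>CC(C)(C)[C@H:9]([SiH:4](C)C)[CH:1]=[CH2:8]`

`C[SiH:4](C)[CH2:8]/[CH:1]=[CH:9]/Oc1ccccc1>>C[SiH:4](C)[C@H:9](Oc1ccccc1)[CH:1]=[CH2:8]`

Taken from left to right as drawn, each of the two reactions is a 1,3-silyl shift of an allylsilane.

Same in both the tert-butyl member and the phenoxy member: the silicon, Si4, carries two methyl groups and one hydrogen, and the carbon chain runs C8, C1, C9. On the left-hand side of each reaction stands an allylsilane with Si4 bonded to the methylene carbon C8, and with C1 and C9 as the two alkene carbons. On the right-hand side stands its isomer with Si4 bonded to C9, which is drawn as a stereocentre, and with C8 as the methylene end of a terminal alkene. For both reactions, Si4-C9 forms and C8-C1 rises to a double bond. Si4-C8 breaks and C1-C9 drops to a single bond. The one changed group is the substituent on C9. In the tert-butyl member it is a tert-butyl group, joined to C9 through its quaternary carbon. In the phenoxy member it is a phenoxy group, joined to C9 through oxygen, and the phenyl ring hangs on that oxygen. On each side this group stands directly on C9, an atom whose bonds change. On the right-hand side C9 carries it alongside Si4.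

The four reaction energies are computed at B3LYP-D3(BJ)/def2-SVP for the gas phase; neither kind of energy has structures of its own: structures and harmonic frequencies are those of B3LYP-D3(BJ)/def2-SVP; two reaction energies within 1.0 kcal/mol of each other are too close to call; otherwise the more negative one is named as the lower; both reaction energies are defined alike: the difference between the reactant and the product, each at its lowest located minimum, with the left-hand side subtracted; free energy is meant at 298.15 K, with each molecule as an ideal gas at 1 atm.

For the reaction energy in electronic energy the calculation returns 4.2 kcal/mol for the tert-butyl member and 4.0 kcal/mol for the phenoxy member; with a difference of 0.2 kcal/mol no lower member is named.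

The tert-butyl member has a reaction energy of 5.8 kcal/mol in free energy, the phenoxy member one of 4.5 kcal/mol: the phenoxy member is lower in reaction energy by 1.3 kcal/mol.

On paper, the phenoxy member's reaction forwards and the tert-butyl member's backwards add up to an exchange, whose energy is the phenoxy member's reaction energy less the tert-butyl member's.

The tert-butyl member's reaction energy shifts by +1.6 kcal/mol between electronic energy and free energy; the phenoxy member's shifts by +0.5 kcal/mol; the difference between the two changes by 1.1 kcal/mol, from -0.2 kcal/mol to -1.3 kcal/mol.

Within the class (241 counted pairs from 183 reactions), the median sizes are 0.4 kcal/mol for the shift of a reaction energy and 0.4 kcal/mol for the change of a difference; in eight pairs out of ten the change stays at 0.9 kcal/mol or less; 133 pairs can be ranked in electronic energy, and in free energy the ranking is unchanged in 111, reversed in none and lost, as too close, in 22; this pair is one of the pairs counted for the class.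

Given a further pair from this class, estimate the difference in free energy by the one in electronic energy; eight times out of ten the two lie within 0.9 kcal/mol; the ranking is kept in 111 of 133 ranked pairs; in this class one reaction energy alone shifts no more than a difference changes: 0.4 kcal/mol against 0.4 kcal/mol in the median; whether the harmonic treatment is right in itself, these counts do not say.

For this pair the rule is off by 1.1 kcal/mol, a miss outside the 0.9 kcal/mol that covers eight pairs in ten; and a ranking is possible in free energy (the phenoxy member lower) but not in electronic energy.

How often such an estimate holds was counted on some computed cases of the class; for further cases it may hold less often.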